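Let us begin with what sits on the reacting atoms in `O=[N+]([O-])c1ccc([N:7]=[N+:4]=[N-:5])cc1.N#C[C:1](C#N)=[CH2:2]>>N#C[C:1]1(C#N)[N:7](c2ccc([N+](=O)[O-])cc2)[N:4]=[N:5][CH2:2]1`. Partner A is `[N-:5]=[N+:4]=[N:7]c1ccc([N+](=O)[O-])cc1`, which bears N4, N5 and N7, and partner B is `[CH2:2]=[C:1](C#N)C#N`, which bears C1 and C2. On partner B, C1 carries two cyano groups, and C2 is a bare methylene end. On partner A, N7 carries the aryl ring, with a nitro group opposite it on that ring. N5 is the terminal nitrogen and carries nothing, and N4 stands between N5 and N7. As drawn, from left to right, this step is a 1,3-dipolar cycloaddition of an azide to an alkene. Two bonds form, N7-C1 and N5-C2, and the product is a five-membered ring. C1-C2 drops to a single bond, and so does N7-N4.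

What should we make of these groups before we look at any number? The forecaster reasoned that the two cyano groups would pull electron density away from the double bond. It thought that the empty orbital of partner B should have its largest lobe on C2. It argued, mistakenly, that N5 should be the nucleophilic end of partner A, though in an azide that end is the substituted nitrogen, here N7. The forecaster expected N5-C2 to be further along than N7-C1 at the transition state. It guessed a length for each of the two bonds. It reasoned that the nitro group should weaken partner A as a donor somewhat, but that the cyano groups should lower the acceptor orbital of partner B much more. The forecaster concluded that the orbital gap would be small, and it guessed a barrier from that.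

Now we go to the saddle point and ask how long the two forming bonds are there. The optimised structure has a single imaginary frequency of 435i cm-1, and the path has a single stage. Its geometry shows lengths of 2.30 Å for N7-C1 and 1.88 Å for N5-C2 at the transition state. The forecast of 2.50 Å for N7-C1 is 0.20 Å longer than the calculated value. Turning to the other bond, the forecast of 2.10 Å for N5-C2 is 0.22 Å longer than the calculated value.

How far has each bond come toward the product? Bond orders are Wiberg bond orders in the IAO basis and charges are IAO charges, at B3LYP-D3(BJ)/def2-SVP. N7-C1 has covered 25% of the way to its product bond order at the transition state, and N5-C2 has covered 51% of the way to its product bond order. The two forming bonds have made 38% of their change in bond order on average, and this is an early transition state. Along the path N7-C1 lags behind N5-C2. The blind forecast that N5-C2 would be further along than N7-C1 at the transition state holds: at the transition state, N5-C2 is further along than N7-C1. Which of the two moves in the imaginary mode? Of the stretching of the two forming bonds in the imaginary mode, N5-C2 makes up 81%. Which way does charge move between the partners at this point? Partner A has given up 0.08 e of charge at the transition state, and partner B has taken up 0.08 e of charge at the transition state.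

That leaves us the height of the climb and the place where the step ends. Unless something else is named, an energy here is an electronic energy at ωB97M-V/def2-TZVP on geometries from B3LYP-D3(BJ)/def2-SVP in the gas phase and a barrier is counted from the separated molecules. The calculation gives a barrier that comes to 19.5 kcal/mol above the separated molecules, in electronic energy at ωB97M-V/def2-TZVP//B3LYP-D3(BJ)/def2-SVP in the gas phase. The blind forecast of 14.0 kcal/mol for the barrier in electronic energy above the separated molecules at ωB97M-V/def2-TZVP//B3LYP-D3(BJ)/def2-SVP in the gas phase lies 5.5 kcal/mol under the calculated value. The step ends with a -19.5 kcal/mol reaction energy between the separate, relaxed molecules of the two sides, in electronic energy at ωB97M-V/def2-TZVP//B3LYP-D3(BJ)/def2-SVP in the gas phase.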